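`CC[c:9]1o[cH:7][cH:6][cH:3]1.C[N:8]=[O:1]`

One group is swapped between these two reactions: the ethyl group on C9 of the furan `CCc1ccco1` gives way to the bromo group in `Brc1ccco1`. Everything else stays put, including the partner, nitrosomethane, `CN=O`. The whole ethyl reaction reads `CC[c:9]1o[cH:7][cH:6][cH:3]1.C[N:8]=[O:1]>>CC[C@:9]12O[C@H:7]([CH:6]=[CH:3]1)[N:8](C)[O:1]2`, and the bromo one is drawn the same way, `Br[c:9]1o[cH:7][cH:6][cH:3]1.C[N:8]=[O:1]>>C[N:8]1[C@@H:7]2O[C@@:9](Br)([CH:3]=[CH:6]2)[O:1]1`.

Look at what has to happen to the atoms. Two bonds form: C7-N8 and C9-O1. The two ends of the furan diene are C7 and C9, and each picks up one end of the nitrogen-oxygen unit. N8-O1 drops to a single bond. C7-C6 drops to a single bond. C3-C9 drops to a single bond. C6-C3 rises to a double bond. The swapped group therefore sits directly on a reacting atom, one that gains a bond, while C7 at the other end carries only a hydrogen.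

That leaves three plain questions for a chemist choosing between the two furans. How high is the barrier with each group? Which new bond has come further at the transition state? What charge sits on the carbon that bears the group?

Start with the barrier. The level is ωB97M-V/def2-TZVP//B3LYP-D3(BJ)/def2-SVP in the gas phase and the energies are given in electronic energy, unless something else is named; a barrier is counted from the separated molecules. Going from the ethyl member to the bromo member raises the barrier in electronic energy above the separated molecules at ωB97M-V/def2-TZVP//B3LYP-D3(BJ)/def2-SVP in the gas phase by 2.5 kcal/mol, from 16.2 kcal/mol to 18.7 kcal/mol.

Now the transition states, one bond at a time. The charges are IAO charges and the bond orders are of Wiberg's kind, in the IAO basis, at B3LYP-D3(BJ)/def2-SVP. The group stands on C9. The bond to ask about is C9-O1, set against C7-N8 at the far end of the diene. At the transition state of the ethyl member, C9-O1 is less advanced than C7-N8. At the transition state of the bromo member, C7-N8 is further along than C9-O1.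

Next comes the carbon that carries the group. The charge on C9 at the transition state of the bromo member, 0.18 e, is more negative than that at the transition state of the ethyl member, 0.30 e.

Then the remaining atoms and the bond changes as a pair: the two members are about the same in the mean share of their change in bond order that the two forming bonds have made, the charge on C7, the charge on N8, the charge on O1 and the synchronicity, all at the transition state. Along the path, the transition state is central in both members.

Where does the step end? Both reactions close the same bridged skeleton, differing only in the group on C9. The reaction energy in electronic energy between the separate, relaxed molecules of the two sides at ωB97M-V/def2-TZVP//B3LYP-D3(BJ)/def2-SVP in the gas phase for the bromo member, -8.3 kcal/mol, is higher than that for the ethyl member, -9.5 kcal/mol.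

The barrier can also be read from the geometry calculation itself: the barrier in electronic energy above the separated molecules at B3LYP-D3(BJ)/def2-SVP in the gas phase for the bromo member, 13.8 kcal/mol, is higher than that for the ethyl member, 11.1 kcal/mol.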